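`C[C:7](C)=[N+:6](C1CC1)[BH3-:4]>>C[CH:7](C)[N:6](C1CC1)[BH2:4]`

`C[C:7](C)=[N+:6](C1OCCO1)[BH3-:4]>>C[CH:7](C)[N:6](C1OCCO1)[BH2:4]`

The two reactions drawn here belong to one class: read from left to right, each is a hydride shift from boron to carbon in the Lewis adduct of a borane and an imine.

Swap one group on N6 and the cyclopropyl member becomes the 1,3-dioxolan-2-yl member. The cyclopropyl ring has three carbons. The 1,3-dioxolan-2-yl ring has five atoms, two of them oxygen, and it is attached through the carbon between those two oxygens. The rest of the starting molecule is identical in both members. N6 carries a formal plus charge and is bonded to B4, which carries a formal minus charge and three hydrogens, one of them H4. N6 is also double-bonded to C7, which carries two methyl groups. In both members H4 moves from boron to carbon: the B4-H4 bond breaks, the H4-C7 bond forms, and C7-N6 drops to a single bond. The changed group therefore sits directly on a reacting atom, N6, which gives up one of its bonds to C7 in the drawing. That group is one atom away from both C7 and B4, and no bond inside either ring forms or breaks. In each product, N6 has three single bonds: one to the ring group, one to B4, which keeps two hydrogens, and one to C7, now an isopropyl carbon bearing the former H4. The formal charges are gone.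

No structure is optimised anew in the solvent model: the geometries are the gas-phase ones; the numbers compared are electronic energies at B3LYP-D3(BJ)/def2-SVP; a gap is called only where it is larger than 1.0 kcal/mol; either member's barrier starts from the reactant at its lowest located minimum.

In the gas phase one finds a barrier of 25.4 kcal/mol for the cyclopropyl member and of 22.5 kcal/mol for the 1,3-dioxolan-2-yl member; the 1,3-dioxolan-2-yl member's is the lower by 2.9 kcal/mol.

The barriers in a conductor-like polarizable continuum model of acetonitrile are 28.8 kcal/mol for the cyclopropyl member and 24.6 kcal/mol for the 1,3-dioxolan-2-yl member; the gap is 4.2 kcal/mol, and the lower barrier is the 1,3-dioxolan-2-yl member's.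

The barriers move by +3.4 kcal/mol for the cyclopropyl member and by +2.1 kcal/mol for the 1,3-dioxolan-2-yl member between the gas phase and the conductor-like model of acetonitrile; the gap between the two, counted as the 1,3-dioxolan-2-yl member's barrier less the cyclopropyl member's, changes from -2.9 kcal/mol to -4.2 kcal/mol, by 1.3 kcal/mol.

Taking the counted pairs of the class together, 115 pairs of 80 reactions, by size, the median move is 2.7 kcal/mol for a barrier and 0.5 kcal/mol for a gap, and eight gaps of ten move by 1.0 kcal/mol or less; among the 75 pairs with a called gap in the gas phase the order is the same in the conductor-like model of acetonitrile for 65, the other way round for none and too close to call for 10; this pair is one of those counted.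

Turning to a further pair of the class, the gap in the conductor-like model of acetonitrile is usually found within 1.0 kcal/mol of the gap in the gas phase; the barriers themselves move at least twice as far: 2.7 kcal/mol in the median against 0.5 kcal/mol; these numbers are on the change of medium alone, not on how true the continuum model is.

With 1.3 kcal/mol, the move of this pair's gap lies beyond the 1.0 kcal/mol that eight of ten keep; the pair's order holds: the 1,3-dioxolan-2-yl member has the lower barrier in the gas phase and in the conductor-like model of acetonitrile.

How often such an estimate holds was counted on some computed cases of the class; for further cases it may hold less often.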